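`O=Cc1ccc([C:7]2=[CH:10][C:8](=[O:3])[C:5](=[O:1])[O:6]2)cc1`

Start with the ring, since that is the part of this molecule that changes. The starting material has a five-membered ring holding one oxygen and two neighbouring carbonyl groups. Going round it, O6 is the ring oxygen and links C5 and C7. C5 carries the double-bonded O1, so this carbon has two oxygens on it, and its other neighbour is C8. C8 carries the double-bonded O3 and is joined to C10, a ring carbon with one hydrogen on it. C10 has a double bond to C7. C7 holds the only substituent, a benzene ring with an aldehyde group across from the point of attachment. The benzene ring and the aldehyde group stay as they are on both sides of the equation.

The step as drawn is `O=Cc1ccc([C:7]2=[CH:10][C:8](=[O:3])[C:5](=[O:1])[O:6]2)cc1>>O=Cc1ccc([C:7]([CH:10]=[C:8]=[O:3])=[O:6])cc1.[C-:5]#[O+:1]`.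

The step drawn here, read from left to right, is a loss of carbon monoxide from a furan-2,3-dione to an alpha-oxoketene.

One molecule goes in and two come out. Reading across the arrow, two bonds break, O6-C5 and C5-C8, and C5 leaves the ring with O1 as carbon monoxide, with C5-O1 rising to a triple bond. What stays behind is an open chain. O6-C7 rises to a double bond, which makes C7 a ketone carbon on the benzene ring. C10-C7 drops to a single bond. C8-C10 rises to a double bond, and C8, still bearing O3, is the middle carbon of the ketene.

That leaves several things open for anyone planning around this ring. Where along the path does the transition state lie, and how high is the climb to it? Do O6-C5 and C5-C8 let go together, or one after the other? Does the path stop anywhere on the way at an intermediate?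

On to the path itself: what follows is electronic energy at B3LYP-D3(BJ)/def2-SVP in the gas phase wherever nothing else is named, with each barrier counted from the minimum at the reactant end of the path. The bond orders are of Wiberg's kind, in the IAO basis.

The two bonds on C5 are the ones to watch, as they are the two that have to go. At 24% of the stretch of the path in which the bonds change the electronic energy at B3LYP-D3(BJ)/def2-SVP in the gas phase is 20.6 kcal/mol above the minimum at the reactant end of the path, with O6-C5 at 1.81 Å (bond order 0.52), C5-C8 at 1.76 Å (0.70).

Next, look for the top of the climb. The transition state lies at 49% of the stretch of the path in which the bonds change, and judged by how far the bond changes have come, the transition state is late. The climb to it comes out as a barrier in electronic energy above the minimum at the reactant end of the path at B3LYP-D3(BJ)/def2-SVP in the gas phase that comes to 28.1 kcal/mol. Beside it stands a barrier in electronic energy above the minimum at the reactant end of the path at ωB97M-V/def2-TZVP//B3LYP-D3(BJ)/def2-SVP in the gas phase that comes to 27.7 kcal/mol.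

Now the sequence at C5. Along the path O6-C5 changes before C5-C8. Put in figures, O6-C5 is half changed at 26% of the stretch of the path in which the bonds change, and C5-C8 is half changed at 44% of that stretch. As for a stop on the way, the path has a single stage.

The next place to look is the far side of the top, at the same two bonds on C5. At 74% of the stretch of the path in which the bonds change the electronic energy at B3LYP-D3(BJ)/def2-SVP in the gas phase is 25.7 kcal/mol above the minimum at the reactant end of the path, with O6-C5 at 2.30 Å (bond order 0.12), C5-C8 at 2.40 Å (0.14). At 74% of that stretch the path is not yet at its end: the energy there lies 7.0 kcal/mol above the minimum at the product end of the path. The step carries a reaction energy in electronic energy between the minima at the two ends of the path at B3LYP-D3(BJ)/def2-SVP in the gas phase that comes to 18.7 kcal/mol.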